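`CCC[C@H:7]1[CH2:5][C:3](=O)[O:9]1>>CCC[CH:7]=[CH2:5].O=[C:3]=[O:9]`

`O=[C:3]1[CH2:5][C@H:7](c2ccc(C(F)(F)F)cc2)[O:9]1>>O=[C:3]=[O:9].FC(F)(F)c1ccc([CH:7]=[CH2:5])cc1`

Read from left to right, both reactions drawn here are of one class: each is a loss of carbon dioxide from a beta-lactone ([2+2] cycloreversion to an alkene).

The ring is the same in the propyl member and the 4-(trifluoromethyl)phenyl member: a four-membered lactone built from the carbonyl carbon C3, the methylene carbon C5, the ring carbon C7 and the ring oxygen O9. C3 carries the carbonyl oxygen and is bonded to C5 and O9. C7 is bonded to C5 and O9 and carries one hydrogen and the varied group.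

The bond changes are also the same in both reactions. C5-C3 breaks and C7-O9 breaks, which opens the ring and splits it into two molecules. No bond forms between atoms that were unconnected in the lactone. C5-C7 rises to a double bond, and O9-C3 rises to a double bond. C3 and O9 leave with the carbonyl oxygen as carbon dioxide, and C5 and C7 remain as an alkene with C5 as its methylene end.

The one change is the group on C7, which places it directly on a reacting atom. In the propyl member, C7 carries a straight chain of three carbons, and the alkene keeps that chain. In the 4-(trifluoromethyl)phenyl member, C7 carries a benzene ring, and the alkene is a styrene. The trifluoromethyl group stands on the ring carbon opposite the one bonded to C7.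

Either member's barrier starts from the reactant at its lowest located minimum; the numbers compared are electronic energies in the gas phase; both levels use one set of geometries, optimised at B3LYP-D3(BJ)/def2-SVP; which barrier is the lower is said only for gaps over 1.0 kcal/mol.

At B3LYP-D3(BJ)/def2-SVP one finds a barrier of 36.0 kcal/mol for the propyl member and of 33.7 kcal/mol for the 4-(trifluoromethyl)phenyl member; between the two lies a gap of 2.3 kcal/mol, the 4-(trifluoromethyl)phenyl member being the lower.

At ωB97M-V/def2-TZVP, the propyl member has a barrier of 40.5 kcal/mol and the 4-(trifluoromethyl)phenyl member one of 40.7 kcal/mol: 0.2 kcal/mol apart, and so too close to call.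

With the change of level the propyl member's barrier moves by +4.5 kcal/mol and the 4-(trifluoromethyl)phenyl member's by +7.0 kcal/mol; the gap, the 4-(trifluoromethyl)phenyl member's barrier less the propyl member's, goes from -2.3 kcal/mol to +0.2 kcal/mol: a move of 2.5 kcal/mol.

Across 196 counted pairs of 106 reactions in this class, the sizes of the moves have these medians: 6.1 kcal/mol for a barrier, 0.8 kcal/mol for a gap; for eight of ten gaps the move is 2.0 kcal/mol or less; taken over the 151 pairs whose gap is called at B3LYP-D3(BJ)/def2-SVP: the same order at ωB97M-V/def2-TZVP in 119, the other order in 4, too close to call in 28; this pair is one of those counted.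

As for a further pair of this class, take the gap at B3LYP-D3(BJ)/def2-SVP as the estimate of the gap at ωB97M-V/def2-TZVP, usually to within 2.0 kcal/mol; against a gap's 0.8 kcal/mol, a barrier's own median move is 6.1 kcal/mol: twice as much or more; none of these numbers says how accurate either level is.

Worked on this pair: a move of 2.5 kcal/mol, beyond the allowance of 2.0 kcal/mol; the 4-(trifluoromethyl)phenyl member has the lower barrier at B3LYP-D3(BJ)/def2-SVP; at ωB97M-V/def2-TZVP the two are too close to call.

How often such an estimate holds was counted on some computed cases of the class; for further cases it may hold less often.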